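Notes to self. Bonds to make and break in `CC(n1c2ncc(cc2c(C#N)c1)[CH:6]=[O:2])(C)C.O=[C:3]([C@@H]1CCC[N:8]1[C:5]1=[CH:1]COCC1)[OH:9]>>O=[C:3]([O-:9])[C@@H]1CCC/[N+:8]1=[C:5]1/[C@@H:1]([C@H:6](c2cc3c(cn(c3nc2)C(C)(C)C)C#N)[OH:2])COCC1`: C6-C1 forms, O2-H9 forms, H9-O9 breaks.

As drawn, the step is an addition of a proline enamine to an aldehyde.

Reading the drawing: C6 is the aldehyde carbon and O2 its oxygen. C1 is the enamine carbon that carries hydrogen, C5 is the enamine carbon bonded to N8, and H9 is the acid hydrogen on O9. C5-C1 becomes a single bond, N8-C5 becomes a double bond, and C6-O2 becomes single. In the product, C6 bears a hydroxyl group, N8 carries a formal plus charge and O9 a formal minus charge.

How high is the saddle point of this step? In which kind of energy, and counted from what? How far apart do the numbers lie when those two choices change?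

One convention for these notes: barriers count from the separate molecules, as gas-phase electronic energy, if nothing else is said.

The source of both geometries and energies is the neural network potential OrbMol v2.

In the calculation this step has a 7.4 kcal/mol barrier above the separate molecules, in electronic energy. One starting conformer lies behind the barrier.

The next kind of energy on hand is free energy, with its low modes treated after Grimme. That treatment scores each vibration between an oscillator on a spring and a free rotor, and the softer the vibration, the closer to the rotor. Here this step has a 22.7 kcal/mol barrier above the separate molecules, in free energy (298 K, 1 atm, Grimme's treatment of low modes). The barrier counted from the isolated molecules grows by 15.3 kcal/mol when free energy takes the place of electronic energy.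

That leaves the zero of the count. Two molecules can be counted apart, or as the one unit they form when they lie against each other, and one and the same saddle point carries both counts. The second count gives the step a 20.1 kcal/mol barrier above the complex of both partners, in electronic energy. From the complex of both partners the electronic barrier is 12.7 kcal/mol higher than from the separated molecules. Back in free energy, this step shows a 20.2 kcal/mol barrier above the two partners' complex, in free energy.

Final question: where does the step lead? The step has a reaction energy of 7.0 kcal/mol between the path's two minima (counted from the reactants' complex, not from the separated molecules), in electronic energy. The potential was fitted to ωB97M-V/def2-TZVPD. To match DFT on steps of this kind, the energy of the saddle point was lowered by three tenths of a kcal/mol. Electronic energies include no zero-point energy, while a hydrogen moves in this step.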